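A: The forecaster thought at once of an allyl aryl ether shifting its allyl group onto the ring. Here is the ether, `C=CCOc1cccc(SC)c1`, and what it becomes, `C=CC[C@H]1C=CC(SC)=CC1=O`.

B: Show me the labels before any reasoning.

A: `CSc1c[c:10]([O:7][CH2:11][CH:8]=[CH2:5])[cH:9][cH:1][cH:2]1>>CSC1=C[C:10](=[O:7])[C@@H:9]([CH2:5][CH:8]=[CH2:11])[CH:1]=[CH:2]1`. O7 sits on the ring carbon C10 and carries the allyl chain through C11. C8 is the middle carbon of the chain and C5 its terminal methylene end. C9 is the ring carbon next to C10. O7-C11 breaks. C9-C5 forms. The methylthio group stands on the ring carbon opposite C9.

B: And the atoms at the saddle point?

A: O7, C11, C8, C5, C9 and C10 make a ring of six there, in a chair. C1 and C2 lie outside that ring.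

B: How did the forecaster reach a barrier?

A: The forecaster reasoned that the product ring would no longer be a benzene ring, and that this should cost energy. It reasoned that a new carbonyl group and a new carbon-carbon bond would pay some of it back. The forecaster expected a climb above that of a simple allyl vinyl ether. It thought that a sulfur lone pair could push electron density toward C9, so the climb should come down slightly against the unsubstituted ether.

B: And the geometry?

A: The forecaster expected both bonds to change in one event, with the breaking bond somewhat ahead in distance. It pictured the forming contact as a little longer than the stretched carbon-oxygen bond. The forecaster argued that the ring would have to be disturbed before the new bond had strength, so the saddle point should look like neither end and be central.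

B: Then the lengths. What does the forming contact come to?

A: The optimised saddle point has C9-C5 measuring 2.22 Å at the transition state, against C9-C5 measuring 1.56 Å at the product end of the path. The blind forecast of 2.20 Å for C9-C5 at the transition state came out 0.02 Å too short, which counts as a hit.

B: The breaking bond?

A: It starts with O7-C11 measuring 1.42 Å at the reactant end of the path, and the saddle point shows O7-C11 measuring 2.09 Å at the transition state. On that distance, the forecast of 2.00 Å for O7-C11 came out 0.09 Å too short, which counts as a hit.

B: How far have the two bonds come in bond order?

A: A convention to begin with: by bond order is meant the Wiberg bond order in the IAO basis, by charge the IAO charge, at B3LYP-D3(BJ)/def2-SVP. In the calculation C9-C5 has covered 38% of the way to its product bond order at the transition state, while O7-C11 has covered 67% of the way to its product bond order. Besides, on average the two forming and breaking bonds stand at 53% of their change in bond order.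

B: Which settles where the saddle point lies along the path?

A: As to its position, the blind forecast that the transition state would be central holds: the transition state is central.

B: What of C1 and C2, outside the ring of six?

A: They take part too: the computed structure carries a C9-C1 bond order of 1.25 at the transition state and a C1-C2 bond order of 1.60.

B: Now the energies. On what footing?

A: For these, what follows is free energy (low modes after Grimme, 1 M) at ωB97M-V/def2-TZVP on geometries from B3LYP-D3(BJ)/def2-SVP in the gas phase wherever nothing else is named, with each barrier counted from the minimum at the reactant end of the path. Between the two minima lies a 5.9 kcal/mol reaction energy in free energy (low modes after Grimme, 1 M) between the minima at the two ends of the path at ωB97M-V/def2-TZVP//B3LYP-D3(BJ)/def2-SVP in the gas phase.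

B: And the climb itself?

A: The calculation finds a 37.8 kcal/mol barrier in free energy (low modes after Grimme, 1 M) above the minimum at the reactant end of the path at ωB97M-V/def2-TZVP//B3LYP-D3(BJ)/def2-SVP in the gas phase. The blind forecast of 33.0 kcal/mol for the barrier in free energy (low modes after Grimme, 1 M) above the minimum at the reactant end of the path at ωB97M-V/def2-TZVP//B3LYP-D3(BJ)/def2-SVP in the gas phase came out 4.8 kcal/mol too low.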